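How much does the barrier of this step depend on the level of theory?

Let us take it slowly and start with the drawing: `C[N:2]([C:3](N)=O)[CH2:9]N>>C/[N:2]=[CH:9]\N.N[CH:3]=O`. On the left, N2 carries a methyl group and has two carbon neighbours, C3 and C9. C3 holds a doubly bonded oxygen and an amino group. C9 holds a second amino group, H9 and one further hydrogen. On the right stand two separate molecules. One keeps the methyl group on N2 and the amino group on C9. The other is built from C3 with its oxygen, its amino group and the former H9.

Reading across the arrow, H9 passes from C9 to C3. The bonds C9-H9 and N2-C3 break, C3-H9 forms, and C9-N2 rises to a double bond. At the saddle point the reacting atoms N2, C3, H9 and C9 form a ring of four atoms.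

The saddle point and the minima on both sides were optimised at B3LYP-D3(BJ)/def2-SVP. Every other level here is a single point on those geometries. Two questions are open. How high is the barrier at each level? And how far does each single-point level stand from the geometry's own level?

Before any number, one convention: energies are given in electronic energy at B3LYP-D3(BJ)/def2-SVP in the gas phase, unless something else is named, and a barrier is counted from the minimum at the reactant end of the path.

We begin with the geometry's own level, where the calculation gives the step a barrier in electronic energy above the minimum at the reactant end of the path at B3LYP-D3(BJ)/def2-SVP in the gas phase that comes to 78.5 kcal/mol. The first single point brings a barrier in electronic energy above the minimum at the reactant end of the path at B3LYP/def2-SVP//B3LYP-D3(BJ)/def2-SVP in the gas phase that comes to 78.8 kcal/mol. The second single point brings a barrier in electronic energy above the minimum at the reactant end of the path at ωB97M-V/def2-TZVP//B3LYP-D3(BJ)/def2-SVP in the gas phase that comes to 80.6 kcal/mol.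

Now the other end of the path, and the gap between the two minima. Taken in the same sequence, the step has a 14.5 kcal/mol reaction energy in electronic energy between the minima at the two ends of the path at B3LYP-D3(BJ)/def2-SVP in the gas phase. Next comes a 14.0 kcal/mol reaction energy in electronic energy between the minima at the two ends of the path at B3LYP/def2-SVP//B3LYP-D3(BJ)/def2-SVP in the gas phase. The remaining entry is a 15.0 kcal/mol reaction energy in electronic energy between the minima at the two ends of the path at ωB97M-V/def2-TZVP//B3LYP-D3(BJ)/def2-SVP in the gas phase.

That leaves the second question, and we return to the barriers for it. In electronic energy in the gas phase, the change from B3LYP-D3(BJ)/def2-SVP to B3LYP/def2-SVP//B3LYP-D3(BJ)/def2-SVP moves the barrier, counted from the minimum at the reactant end of the path, by 0.3 kcal/mol, which counts as about the same. For the remaining single point, in electronic energy in the gas phase, the change from B3LYP-D3(BJ)/def2-SVP to ωB97M-V/def2-TZVP//B3LYP-D3(BJ)/def2-SVP raises the barrier, counted from the minimum at the reactant end of the path, by 2.1 kcal/mol.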